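Here is today's step, on the board: `COc1cccc([C:9]2=[CH:6][C@@H:3](C)[N:7]=[N:8][CH2:5]2)c1>>COc1cccc([C:9](/[CH:6]=[CH:3]/C)=[CH2:5])c1.[N:7]#[N:8]`. What sits on the atoms that matter? Start with the ring in `COc1cccc([C:9]2=[CH:6][C@@H:3](C)[N:7]=[N:8][CH2:5]2)c1`. It has six atoms, four carbons and two nitrogens, and the two nitrogens, N7 and N8, are joined to each other by a double bond. N7 is bonded to C3, which carries a methyl group and one hydrogen and is a stereocentre as drawn. N8 is bonded to C5, a methylene carbon. Between those two ends runs the carbon side of the ring, C3, C6, C9 and C5, with a double bond between C6 and C9. C9 bears the aryl group, a benzene ring with a methoxy group meta to the point of attachment, and C6 bears one hydrogen. So the aryl group stands on the alkene carbon next to the methylene end, and the methyl group stands on the carbon next to C6.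

What does the product side demand of you? Count the bonds. C3-N7 and C5-N8 break, N8-N7 rises to a triple bond, and the two nitrogens leave as the dinitrogen molecule `N#N`. And what becomes of the four carbons? C3-C6 rises to a double bond, C9-C5 rises to a double bond, and C6-C9 drops to a single bond. The open chain that remains is `[CH2:5]=[C:9](/[CH:6]=[CH:3]/C)c1cccc(OC)c1`, a conjugated diene with the aryl group on C9, a methylene end at C5, and the methyl group on C3, trans to C9 across C3-C6 as drawn. All six bond changes belong to one step, with one saddle point between the ring and the two products. How high is that saddle point?

No structure was relaxed in a solvent: each number there rests on single points at the gas-phase geometries and is set against the gas phase; energies are electronic, at B3LYP-D3(BJ)/def2-SVP, the barrier counted from the minimum at the reactant end of the path; 0.5 kcal/mol or less counts as about the same. The calculation gives this ring opening a barrier of 9.2 kcal/mol in the gas phase. The conductor-like model raises the barrier by 1.7 kcal/mol in acetonitrile and raises it by 0.9 kcal/mol in toluene. SMD raises the barrier by 2.3 kcal/mol in acetonitrile and raises it by 1.3 kcal/mol in toluene. The two continuum models part most for acetonitrile: SMD gives a barrier 0.6 kcal/mol higher than the conductor-like model. By charge is meant the IAO charge. The labelled atoms are the ring carbons C3, C5, C6 and C9 and the ring nitrogens N7 and N8: C3-N7 and C5-N8 break, N8-N7 rises to a triple bond, C3-C6 and C9-C5 rise to double bonds, and C6-C9 drops to a single bond. The labelled atoms bear about as much charge, whatever its sign, at the transition state as at the reactant end of the path. Of every 100 steps computed alike whose labelled atoms bear about as much charge, signs aside, at the transition state, acetonitrile in the conductor-like model lowers the barrier in 48, leaves it about the same in 35 and raises it in 17: this step is one of the 17 with the higher barrier; in SMD acetonitrile raises this step's barrier.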